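Start with what you can read off the drawing. The ring of `C[Si](C)(C)C[c:2]1[n:7][n:3][cH:5][n:8][n:11]1` has six atoms, four of them nitrogen. C2 carries the trimethylsilylmethyl group and C5 carries a hydrogen. C2 sits between N7 and N11, and C5 sits between N3 and N8. The partner is `[CH:10]#[CH:6]`, with C6 and C10 joined by a triple bond and a hydrogen on each. The reaction as drawn runs `C[Si](C)(C)C[c:2]1[n:7][n:3][cH:5][n:8][n:11]1.[CH:10]#[CH:6]>>C[Si](C)(C)C[C@:2]12[N:7]=[N:3][C@H:5]([N:8]=[N:11]1)[CH:6]=[CH:10]2`. The step drawn here, read from left to right, is a Diels-Alder reaction of an azine with an alkyne. Which bonds must form? C2-C10 and C5-C6 are the new bonds, and the two-carbon unit bridges the ring from C2 to C5. In the drawn adduct, N7-N3, N11-N8 and C10-C6 are double bonds.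

Suppose you had only these structures. What would you make of them? The forecaster reasoned that the ring nitrogens would make C2 and C5 electrophilic. It expected electrons to flow from the acetylene into the ring. It judged that the acetylene would be a sluggish partner with no donating group. The forecaster thought that the silylmethyl group would deactivate the ring slightly and would nudge the barrier up. The forecaster expected C5 to be the more electrophilic carbon and the more open one. It reasoned that the group on C2 would reduce the electron deficiency there. The forecaster concluded that C5-C6 would therefore change before C2-C10. The forecaster expected the transition state to sit near the middle of the path. It concluded that the path would run in one stage through a single transition state.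

Now walk the path with me. Energies are given in electronic energy at B3LYP-D3(BJ)/def2-SVP in the gas phase and a barrier is counted from the complex of the two partners, unless something else is named. Charges are IAO charges and bond orders are Wiberg bond orders in the IAO basis. Keep your eye on C2-C10 and C5-C6, the two bonds that form. Once 4% of the stretch of the path in which the bonds change lies behind, the electronic energy at B3LYP-D3(BJ)/def2-SVP in the gas phase has come to 8.9 kcal/mol above the complex of the two partners; C2-C10 measures 2.58 Å (bond order 0.06), C5-C6 measures 2.58 Å (0.06).

Where does the transition state lie? 43% of the stretch of the path in which the bonds change lies before the transition state. How do C2-C10 and C5-C6 stand at that point? Once 43% of the stretch of the path in which the bonds change lies behind, the electronic energy at B3LYP-D3(BJ)/def2-SVP in the gas phase has come to 18.8 kcal/mol above the complex of the two partners; C2-C10 measures 2.20 Å (bond order 0.31), C5-C6 measures 2.13 Å (0.34).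

How high is that point? The calculation gives a barrier that comes to 21.7 kcal/mol above the complex of the two partners, in electronic energy at ωB97M-V/def2-TZVP//B3LYP-D3(BJ)/def2-SVP in the gas phase. Beside it stands a barrier that comes to 18.8 kcal/mol above the complex of the two partners, in electronic energy at B3LYP-D3(BJ)/def2-SVP in the gas phase. The blind forecast of 21.0 kcal/mol for the barrier in electronic energy above the complex of the two partners at B3LYP-D3(BJ)/def2-SVP in the gas phase proved 2.2 kcal/mol too high.

Now its place on the way. The blind forecast that the transition state would be central does not hold: early or late is judged here by the bond orders: on average the two forming bonds have come 31% of their way at the transition state (early under 40%, late over 60%), which makes it early; the place on the way, in per cent of the stretch, is a second measure.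

Do C2-C10 and C5-C6 change together or one after the other? C2-C10 reaches half of its change at 58% of the stretch of the path in which the bonds change, and C5-C6 reaches half of its change at 54% of that stretch. The blind forecast that C5-C6 would change before C2-C10 along the path stays open: the calculation does not settle it. The forecast that the path would run in one stage holds: along the path the bonds change in one stage.

Then look again at C2-C10 and C5-C6. Once 74% of the stretch of the path in which the bonds change lies behind, the electronic energy at B3LYP-D3(BJ)/def2-SVP in the gas phase has come to 3.0 kcal/mol below the complex of the two partners; C2-C10 measures 1.88 Å (bond order 0.74), C5-C6 measures 1.77 Å (0.80). At 74% of that stretch the path is not yet at its end: the energy there lies 32.0 kcal/mol above the minimum at the product end of the path. The step has a reaction energy of -35.0 kcal/mol between the minima at the two ends of the path, in electronic energy at B3LYP-D3(BJ)/def2-SVP in the gas phase.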